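`C=[C:8]([O:7]O)[O:9][C:1](C)=O`

The ring of atoms in which the bonds change has four members at the saddle point: C1, O7, C8 and O9. As drawn, the reaction is `C=[C:8]([O:7]O)[O:9][C:1](C)=O>>C[C:1](=O)[O:7]O.C=[C:8]=[O:9]`. A carbon-oxygen bond forms, two carbon-oxygen bonds break and a carbon-oxygen single bond becomes a double bond: this step and the other members of its class, steps that start from one molecule, taken from two public data sets and computed anew, share this pattern of bonds. The sorting looks at the changing bonds and at which of them share an atom, at nothing beyond in the molecule; the members hold up to 10 non-hydrogen atoms.

Now the reactant, `C=[C:8]([O:7]O)[O:9][C:1](C)=O`: one neutral open-chain molecule, with no formal charge on any atom. Its hub is C8, an alkene carbon with a double bond to a terminal methylene carbon and single bonds to two oxygens, O7 and O9. O7 is the inner oxygen of a hydroperoxy group: it carries one further oxygen, and that oxygen carries the hydrogen. O9 is the ester oxygen, the link between C8 and C1. C1 is the carbonyl carbon of an acetyl group, bearing a methyl group and a doubly bonded oxygen. C1 and O7 share no bond as drawn; they are connected through C8 and O9. One molecule goes in and two come out. C1-O9 breaks and C1-O7 forms: in peracetic acid, `C[C:1](=O)[O:7]O`, C1 now bears O7 in place of O9. C8-O7 breaks and C8-O9 rises to a double bond: in ketene, `C=[C:8]=[O:9]`, C8 now carries two double bonds, one to the methylene carbon and one to O9.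

In this class one molecule passes through the saddle point; its barriers here are measured from the minimum at the reactant end of the path, at B3LYP-D3(BJ)/def2-SVP, on that level's own geometries and harmonic frequencies, the gas ideal at 1 atm, 298.15 K. From electronic to Gibbs free energy a barrier adds three changes: zero-point energy, thermal enthalpy, and entropy times minus the temperature. In electronic energy the barrier is 40.0 kcal/mol, in free energy 38.5 kcal/mol: this step's correction comes to -1.5 kcal/mol. -2.1 kcal/mol is the median correction over 110 of the class's steps, and -3.4 kcal/mol to -0.9 kcal/mol holds four in five of them; the step told here lies inside that range. The rule to carry over: electronic barrier less 2.1 kcal/mol gives the barrier in free energy, within 1.3 kcal/mol for at least four in five counted steps. Applied here the rule yields 37.9 kcal/mol, the calculation 38.5 kcal/mol; that leaves 0.6 kcal/mol, which is inside the margin.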